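What has to be known first is what the structures show: `COCc1cccc[n:4]1.C[CH2:7][Cl:5]>>COCc1cccc[n+:4]1[CH2:7]C.[Cl-:5]` N4 is the nitrogen of a six-membered ring, and the ring carbon beside it carries a methoxymethyl group. C7 is a methylene carbon that carries a methyl group and Cl5. N4-C7 forms and C7-Cl5 breaks, so two neutral molecules become a cation and a chloride anion. As drawn, from left to right, this step is a Menshutkin-type alkylation of an azine at nitrogen by an alkyl halide.

What could one expect before any calculation? The forecaster reasoned that the methyl group on C7 would hinder the attack and make that carbon slightly less electrophilic. It reasoned that chloride would be only a moderate leaving group, which should keep the barrier up and limit the energy released. The forecaster argued that the methoxymethyl group would trim the availability of the nitrogen lone pair and occupy the space next to N4. That group should also destabilise the product cation, and the reaction should then be less exothermic than for a plain pyridine. The forecaster concluded that the barrier should be raised on these counts and that the reaction should still run downhill in the continuum for the free ions.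

A barrier is a usable number only once its terms are fixed. Which energy, and counted from where? Energies are given in electronic energy at ωB97M-V/def2-TZVP//B3LYP-D3(BJ)/ma-def2-SVP (with p functions on hydrogen) in a conductor-like polarizable continuum model of acetonitrile, unless something else is named, and a barrier is counted from the separated molecules; the geometries were optimised in that medium too. On that count the calculation finds a 21.0 kcal/mol barrier in electronic energy above the separated molecules at ωB97M-V/def2-TZVP//B3LYP-D3(BJ)/ma-def2-SVP (with p functions on hydrogen) in a conductor-like polarizable continuum model of acetonitrile. The blind forecast of 27.0 kcal/mol for the barrier in electronic energy above the separated molecules at ωB97M-V/def2-TZVP//B3LYP-D3(BJ)/ma-def2-SVP (with p functions on hydrogen) in a conductor-like polarizable continuum model of acetonitrile came out 6.0 kcal/mol too high.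

What do the other kinds of energy say of the same saddle point? Take the corrections in turn. Zero-point energy yields a 21.3 kcal/mol barrier in electronic energy with zero-point energy above the separated molecules at ωB97M-V/def2-TZVP//B3LYP-D3(BJ)/ma-def2-SVP (with p functions on hydrogen) in a conductor-like polarizable continuum model of acetonitrile. Enthalpy yields a 21.6 kcal/mol barrier in enthalpy above the separated molecules at ωB97M-V/def2-TZVP//B3LYP-D3(BJ)/ma-def2-SVP (with p functions on hydrogen) in a conductor-like polarizable continuum model of acetonitrile. And free energy? Going from electronic energy to free energy (harmonic, 1 atm) at B3LYP-D3(BJ)/ma-def2-SVP (with p functions on hydrogen) in a conductor-like polarizable continuum model of acetonitrile raises the barrier, counted from the separated molecules, by 11.2 kcal/mol. What of the treatment of the low modes? Going from electronic energy to free energy (low modes after Grimme, 1 atm) at B3LYP-D3(BJ)/ma-def2-SVP (with p functions on hydrogen) in a conductor-like polarizable continuum model of acetonitrile raises the barrier, counted from the separated molecules, by 12.2 kcal/mol.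

One reference is still open. The standard state is the concentration of a dissolved species to which a quoted value is referred. With that reference moved, the calculation has a 30.3 kcal/mol barrier in free energy (harmonic, 1 M) above the separated molecules at ωB97M-V/def2-TZVP//B3LYP-D3(BJ)/ma-def2-SVP (with p functions on hydrogen) in a conductor-like polarizable continuum model of acetonitrile. The low-mode treatment on the same reference has a 31.3 kcal/mol barrier in free energy (low modes after Grimme, 1 M) above the separated molecules at ωB97M-V/def2-TZVP//B3LYP-D3(BJ)/ma-def2-SVP (with p functions on hydrogen) in a conductor-like polarizable continuum model of acetonitrile.

From where should all this be counted? The two partners also form a complex at the reactant end of the path, and that minimum is a starting point of its own. That zero gives a 24.5 kcal/mol barrier in electronic energy above the complex of the two partners at ωB97M-V/def2-TZVP//B3LYP-D3(BJ)/ma-def2-SVP (with p functions on hydrogen) in a conductor-like polarizable continuum model of acetonitrile. The free-energy count from it gives a 27.1 kcal/mol barrier in free energy (harmonic, 1 M) above the complex of the two partners at ωB97M-V/def2-TZVP//B3LYP-D3(BJ)/ma-def2-SVP (with p functions on hydrogen) in a conductor-like polarizable continuum model of acetonitrile. How far apart do the two zeros lie? Counted from the complex of the two partners the barrier in electronic energy at B3LYP-D3(BJ)/ma-def2-SVP (with p functions on hydrogen) in a conductor-like polarizable continuum model of acetonitrile is 4.2 kcal/mol higher than counted from the separated molecules. One caution: in a basis of this size each partner borrows the other's basis functions once the two are close, which lowers the complex and the transition state by a few kcal/mol against the separated molecules (basis-set superposition).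

Where does the step lead? The step shows a reaction energy in electronic energy between the minima at the two ends of the path at ωB97M-V/def2-TZVP//B3LYP-D3(BJ)/ma-def2-SVP (with p functions on hydrogen) in a conductor-like polarizable continuum model of acetonitrile that comes to -12.9 kcal/mol. The same two minima show a reaction energy in electronic energy between the minima at the two ends of the path at B3LYP-D3(BJ)/ma-def2-SVP (with p functions on hydrogen) in a conductor-like polarizable continuum model of acetonitrile that comes to -20.5 kcal/mol. The two sides show a reaction energy in electronic energy between the separate, relaxed molecules of the two sides at ωB97M-V/def2-TZVP//B3LYP-D3(BJ)/ma-def2-SVP (with p functions on hydrogen) in a conductor-like polarizable continuum model of acetonitrile that comes to -9.9 kcal/mol. The blind forecast of -6.0 kcal/mol for the reaction energy in electronic energy between the separate, relaxed molecules of the two sides at ωB97M-V/def2-TZVP//B3LYP-D3(BJ)/ma-def2-SVP (with p functions on hydrogen) in a conductor-like polarizable continuum model of acetonitrile came out 3.9 kcal/mol too high.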